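The ring of atoms in which the bonds change can be picked out of the reaction as drawn, `N#Cc1ccc([N:5]=[N+:7]=[N-:6])cc1.C/[CH:2]=[CH:3]\[N+](=O)[O-]>>C[C@H:2]1[N:6]=[N:7][N:5](c2ccc(C#N)cc2)[C@H:3]1[N+](=O)[O-]`. At the saddle point the reacting atoms form a ring of five atoms: N5, N7 and N6 from the azide, C2 and C3 from the alkene. The step drawn here, read from left to right, is a 1,3-dipolar cycloaddition of an azide to an alkene. N5 carries the aryl ring with the cyano group, C3 carries the nitro group, and C2 carries the methyl group. Two bonds form: N5-C3 and N6-C2. N5-N7 drops to a single bond, and C3-C2 drops to a single bond. The drawn product has a five-membered ring of three nitrogens and two carbons.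

Reading this as someone who makes molecules, I ask three things. How high is the barrier? How much does that number shift from one level to another? What happens to the reaction energy along the way?

The saddle point and the minima on both sides were optimised at B3LYP-D3(BJ)/def2-SVP, and every other level here is a single point on those structures. What follows is electronic energy at B3LYP-D3(BJ)/def2-SVP in the gas phase, with each barrier counted from the separated molecules, wherever nothing else is named. For this step the calculation gives a barrier of 12.7 kcal/mol in electronic energy above the separated molecules at B3LYP-D3(BJ)/def2-SVP in the gas phase. Between the two sides it gives a reaction energy of -29.8 kcal/mol in electronic energy between the separate, relaxed molecules of the two sides at B3LYP-D3(BJ)/def2-SVP in the gas phase.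

Start by changing the basis set and leaving the functional alone. That change gives a barrier of 17.0 kcal/mol in electronic energy above the separated molecules at B3LYP-D3(BJ)/def2-TZVP//B3LYP-D3(BJ)/def2-SVP in the gas phase. Beside it stands a reaction energy of -23.1 kcal/mol in electronic energy between the separate, relaxed molecules of the two sides at B3LYP-D3(BJ)/def2-TZVP//B3LYP-D3(BJ)/def2-SVP in the gas phase. From B3LYP-D3(BJ)/def2-SVP to B3LYP-D3(BJ)/def2-TZVP//B3LYP-D3(BJ)/def2-SVP the barrier, counted from the separated molecules, rises by 4.3 kcal/mol; both barriers are in electronic energy in the gas phase.

Now change the functional and the basis set in one move. On those geometries the calculation reaches a barrier of 15.7 kcal/mol in electronic energy above the separated molecules at M06-2X/6-31G(d)//B3LYP-D3(BJ)/def2-SVP in the gas phase. With it comes a reaction energy of -36.8 kcal/mol in electronic energy between the separate, relaxed molecules of the two sides at M06-2X/6-31G(d)//B3LYP-D3(BJ)/def2-SVP in the gas phase. From B3LYP-D3(BJ)/def2-SVP to M06-2X/6-31G(d)//B3LYP-D3(BJ)/def2-SVP the barrier, counted from the separated molecules, rises by 3.0 kcal/mol; both barriers are in electronic energy in the gas phase.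

Next, keep that functional and change the basis set. The result is a barrier of 21.4 kcal/mol in electronic energy above the separated molecules at M06-2X/def2-TZVP//B3LYP-D3(BJ)/def2-SVP in the gas phase. The matching figure for the two sides is a reaction energy of -30.1 kcal/mol in electronic energy between the separate, relaxed molecules of the two sides at M06-2X/def2-TZVP//B3LYP-D3(BJ)/def2-SVP in the gas phase. From B3LYP-D3(BJ)/def2-SVP to M06-2X/def2-TZVP//B3LYP-D3(BJ)/def2-SVP the barrier, counted from the separated molecules, rises by 8.7 kcal/mol; both barriers are in electronic energy in the gas phase.

The final level goes back to the basis set of the geometry and brings in another functional. Here the calculation arrives at a barrier of 17.1 kcal/mol in electronic energy above the separated molecules at ωB97X-D/def2-SVP//B3LYP-D3(BJ)/def2-SVP in the gas phase. Its figure for the two sides is a reaction energy of -36.9 kcal/mol in electronic energy between the separate, relaxed molecules of the two sides at ωB97X-D/def2-SVP//B3LYP-D3(BJ)/def2-SVP in the gas phase. From B3LYP-D3(BJ)/def2-SVP to ωB97X-D/def2-SVP//B3LYP-D3(BJ)/def2-SVP the barrier, counted from the separated molecules, rises by 4.4 kcal/mol; both barriers are in electronic energy in the gas phase.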